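When `O=S1(=O)CC=C[C@@H]1c1ccoc1` gives up sulfur dioxide, what separates the route to the E-alkene from the route to the Z-alkene?

Begin with what the drawing settles. The labelled reactant is `O=[S:8]1(=O)[CH2:3][CH:5]=[CH:2][C@@H:6]1c1ccoc1`. Its ring has five atoms: S8, C3, C5, C2 and C6. S8 bears two oxygen atoms and is bonded to C3 and C6. C3 is a methylene carbon, C5 and C2 share the ring's double bond, and C6 carries a furan ring and one hydrogen.

To lose sulfur dioxide, the ring has to give up both of its sulfur bonds. C3-S8 breaks and C6-S8 breaks. C3-C5 rises to a double bond, C2-C6 rises to a double bond, and C5-C2 drops to a single bond. Written out with labels, the E-alkene path is `O=[S:8]1(=O)[CH2:3][CH:5]=[CH:2][C@@H:6]1c1ccoc1>>O=[S:8]=O.c1cc(/[CH:6]=[CH:2]/[CH:5]=[CH2:3])co1`, and the Z-alkene path is `O=[S:8]1(=O)[CH2:3][CH:5]=[CH:2][C@@H:6]1c1ccoc1>>O=[S:8]=O.c1cc(/[CH:6]=[CH:2]\[CH:5]=[CH2:3])co1`. The list of changing bonds is identical on the two paths. The two dienes are `[CH2:3]=[CH:5]/[CH:2]=[CH:6]/c1ccoc1` and `[CH2:3]=[CH:5]/[CH:2]=[CH:6]\c1ccoc1`, and the fork lies in the geometry at C2-C6, E in one diene and Z in the other.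

A careful reader has to ask three things before saying anything about this fork. How far have the two sulfur bonds stretched at each transition state? How high is each barrier above the shared reactant? And in which features do the two transition states part company?

Terms have to be fixed before any of this can be answered: bond orders are Wiberg bond orders in the IAO basis and charges are IAO charges, at B3LYP-D3(BJ)/def2-SVP.

Take the E-alkene path to its saddle point, which shows 2.13 Å for C3-S8 and 2.45 Å for C6-S8 at the E-alkene transition state. Which sulfur bond has come further there? In the calculation, C6-S8 is further along than C3-S8 at the E-alkene transition state. Now the Z-alkene path, whose saddle point has 2.23 Å for C3-S8 and 2.48 Å for C6-S8 at the Z-alkene transition state. Where do these structures stand between reactant and products? The transition state is central in both paths.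

Distances alone leave the heights open, and a height needs a stated reference: what follows is electronic energy at ωB97M-V/def2-TZVP on geometries from B3LYP-D3(BJ)/def2-SVP in the gas phase wherever nothing else is named, with each barrier counted from the reactant at its lowest located minimum. With that in place, the two barriers can be set beside each other: from the Z-alkene path to the E-alkene path the barrier in electronic energy above the reactant at its lowest located minimum at ωB97M-V/def2-TZVP//B3LYP-D3(BJ)/def2-SVP in the gas phase goes down by 5.5 kcal/mol, from 34.1 kcal/mol to 28.6 kcal/mol. What can be said of the fork at this point? The E-alkene path is favoured over the Z-alkene path, of the paths computed.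

A sceptic asks next what the geometry calculations themselves give for the same pair. There, the barrier in electronic energy above the reactant at its lowest located minimum at B3LYP-D3(BJ)/def2-SVP in the gas phase on the Z-alkene path, 18.7 kcal/mol, is higher than that on the E-alkene path, 14.9 kcal/mol. The barriers are one question and the products another, and the products need their own number. For the overall change, the reaction energy in electronic energy between the separate, relaxed molecules of the two sides at ωB97M-V/def2-TZVP//B3LYP-D3(BJ)/def2-SVP in the gas phase on the Z-alkene path, 15.5 kcal/mol, is higher than that on the E-alkene path, 12.8 kcal/mol.

What remains is to find where the two saddle points differ, one atom at a time. What do they share? The two paths are about the same in the C6-S8 distance and the charge on C6, all at the transition state. The attention then moves to the methylene side of the ring. How does the bond from sulfur to that carbon compare across the pair? C3-S8 at the Z-alkene transition state, 2.23 Å, is longer than that bond at the E-alkene transition state, 2.13 Å. What does the methylene carbon carry at each saddle point? The calculation has a charge of -0.36 e on C3 at the E-alkene transition state against a charge of -0.34 e on C3 at the Z-alkene transition state. And the sulfur atom on its way out? For that atom, the charge on S8 at the E-alkene transition state, 1.53 e, is more positive than that at the Z-alkene transition state, 1.49 e.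

Does the barrier go along with the C3-S8 distance at the transition state in this pair?

In this pair the lower barrier in electronic energy above the reactant at its lowest located minimum at ωB97M-V/def2-TZVP//B3LYP-D3(BJ)/def2-SVP in the gas phase goes with the shorter C3-S8 distance at the transition state.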